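Which two new bonds does the ketene `O=[C:6]=[C:5](F)F` make with the alkyne `N#CC[C:1]#[CH:2]`, and what do the two orientations of this ring closure show at their transition states?

Both paths start from these same two molecules, and both join them into a four-membered ring. What differs is the pairing of the atoms. The ketene offers C6, the carbonyl carbon, and C5, the carbon that bears the two fluorines. The alkyne offers C2, which carries hydrogen, and C1, which carries the cyanomethyl group.

On the unsubstituted carbon to carbonyl carbon path, drawn as `O=[C:6]=[C:5](F)F.N#CC[C:1]#[CH:2]>>N#CC[C:1]1=[CH:2][C:6](=O)[C:5]1(F)F`, C6-C2 and C5-C1 form, and the product is `N#CCC1=CC(=O)C1(F)F`. On the substituted carbon to carbonyl carbon path, drawn as `O=[C:6]=[C:5](F)F.N#CC[C:1]#[CH:2]>>N#CC[C:1]1=[CH:2][C:5](F)(F)[C:6]1=O`, C6-C1 and C5-C2 form, and the product is `N#CC[C:1]1=[CH:2][C:5](F)(F)[C:6]1=O`. In both drawings C5-C6 drops to a single bond, and C1-C2, drawn triple in the alkyne, is drawn double in the ring. The oxygen stays on C6 throughout.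

The two products are isomers, with C5 and C6 exchanged in the ring. In the product of the unsubstituted carbon to carbonyl carbon path, the carbonyl group stands beside the ring carbon that carries hydrogen, and the difluorinated carbon stands beside the carbon with the cyanomethyl group. In the product of the substituted carbon to carbonyl carbon path, these neighbours are reversed. Neither path touches the cyano group or its methylene link in the drawn change.

Three questions stay open. Do the two new bonds of a path come on at the same pace, or does one run ahead of the other? How high is each barrier? And in what can the two transition states be told apart?

How far a new bond has come is read from its distance and its bond order, and bond orders are Wiberg bond orders in the IAO basis, at B3LYP-D3(BJ)/def2-SVP.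

Take the unsubstituted carbon to carbonyl carbon path. The optimised geometry has 2.75 Å for C5-C1 and 1.94 Å for C6-C2 at the transition state of the unsubstituted carbon to carbonyl carbon path. C5-C1 stands at 10% of its change in bond order, and C6-C2 stands at 36% of its change in bond order.

Now take the substituted carbon to carbonyl carbon path, where the partners of C5 and C6 are exchanged. Here the computed geometry has 2.76 Å for C5-C2 and 1.95 Å for C6-C1 at the transition state of the substituted carbon to carbonyl carbon path. C5-C2 stands at 11% of its change in bond order, and C6-C1 stands at 35% of its change in bond order.

With both geometries in hand, the next question is the height of each barrier. Unless something else is named, an energy here is an electronic energy at ωB97M-V/def2-TZVP on geometries from B3LYP-D3(BJ)/def2-SVP in the gas phase and a barrier is counted from the separated molecules. For these two saddle points, the calculation finds that the barrier in electronic energy above the separated molecules at ωB97M-V/def2-TZVP//B3LYP-D3(BJ)/def2-SVP in the gas phase on the unsubstituted carbon to carbonyl carbon path, 10.5 kcal/mol, and that on the substituted carbon to carbonyl carbon path, 10.1 kcal/mol, are about the same. Put as one gap, the barrier in electronic energy above the separated molecules at ωB97M-V/def2-TZVP//B3LYP-D3(BJ)/def2-SVP in the gas phase of the substituted carbon to carbonyl carbon path and that of the unsubstituted carbon to carbonyl carbon path lie 0.4 kcal/mol apart, which counts as about the same. The substituted carbon to carbonyl carbon path and the unsubstituted carbon to carbonyl carbon path lie too close to name a winner.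

What, then, of the shape of the two saddle points? Each path pairs C6 with one alkyne carbon and C5 with the other. Which of the two bonds has come further in each case? At the transition state of the unsubstituted carbon to carbonyl carbon path, C5-C1 is less advanced than C6-C2. At the transition state of the substituted carbon to carbonyl carbon path, C6-C1 is further along than C5-C2.

Where on the path do the saddle points stand, nearer the separate molecules or nearer the finished ring? The transition state is early in both paths.

Each path ends in its own isomer, and the energy of that closure is the next thing to compare. Computed for the two rings, the reaction energy in electronic energy between the separate, relaxed molecules of the two sides at ωB97M-V/def2-TZVP//B3LYP-D3(BJ)/def2-SVP in the gas phase on the unsubstituted carbon to carbonyl carbon path, -74.4 kcal/mol, and that on the substituted carbon to carbonyl carbon path, -74.4 kcal/mol, are about the same.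

One further pair of barriers comes from the method behind the geometries. The barrier in electronic energy above the separated molecules at B3LYP-D3(BJ)/def2-SVP in the gas phase on the unsubstituted carbon to carbonyl carbon path, 5.2 kcal/mol, and that on the substituted carbon to carbonyl carbon path, 5.2 kcal/mol, are about the same.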